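A: Start with the ring as drawn: `COC(OC)[C@@:8]1(C)[CH2:6][N:2](C)[C:4]1=O`. It is a four-membered ring of N2, C4, C8 and C6. N2 carries a methyl group, C4 is the carbonyl carbon and C6 is a methylene. C8 carries a methyl group and a dimethoxymethyl group.

B: And the step itself?

A: As drawn, it runs `COC(OC)[C@@:8]1(C)[CH2:6][N:2](C)[C:4]1=O>>COC(OC)[C:8](C)=[CH2:6].C[N:2]=[C:4]=O`. As drawn, from left to right, this step is a [2+2] cycloreversion of a beta-lactam to an alkene and an isocyanate.

B: Which bonds go?

A: C8-C4 and C6-N2 break. C8-C6 rises to a double bond in the alkene `C=C(C)C(OC)OC`, and N2-C4 rises to a double bond in the isocyanate `CN=C=O`.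

B: Where was the geometry found?

A: The saddle point and the minima on both sides were optimised at B3LYP-D3(BJ)/def2-SVP. Each other level is a single point on those geometries.

B: Then two questions are open. How high is the barrier at each level, and what does going to each other level do to it?

A: Unless something else is named, barriers are counted from the reactant at its lowest located minimum and given in electronic energy, in the gas phase, at B3LYP-D3(BJ)/def2-SVP.

B: Take the shifts one level at a time, beginning with the levels on the same basis set.

A: Going from B3LYP-D3(BJ)/def2-SVP to B3LYP/def2-SVP//B3LYP-D3(BJ)/def2-SVP, in electronic energy in the gas phase, moves the barrier, counted from the reactant at its lowest located minimum, by 0.7 kcal/mol: the two values count as about the same.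

B: And the other level on that basis set?

A: Going from B3LYP-D3(BJ)/def2-SVP to ωB97X-D/def2-SVP//B3LYP-D3(BJ)/def2-SVP, in electronic energy in the gas phase, raises the barrier, counted from the reactant at its lowest located minimum, by 9.0 kcal/mol.

B: Now the levels on other basis sets.

A: Going from B3LYP-D3(BJ)/def2-SVP to M06-2X/6-31G(d)//B3LYP-D3(BJ)/def2-SVP, in electronic energy in the gas phase, raises the barrier, counted from the reactant at its lowest located minimum, by 3.5 kcal/mol. Next, going from B3LYP-D3(BJ)/def2-SVP to ωB97M-V/def2-TZVP//B3LYP-D3(BJ)/def2-SVP, in electronic energy in the gas phase, raises the barrier, counted from the reactant at its lowest located minimum, by 2.1 kcal/mol.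

B: What are the barriers themselves, in that order, starting from the level of the geometry?

A: The starting value is a barrier of 57.2 kcal/mol at B3LYP-D3(BJ)/def2-SVP in the gas phase, in electronic energy, above the reactant at its lowest located minimum. Then comes a barrier of 57.9 kcal/mol at B3LYP/def2-SVP//B3LYP-D3(BJ)/def2-SVP in the gas phase, in electronic energy, above the reactant at its lowest located minimum. The step next shows a barrier of 66.2 kcal/mol at ωB97X-D/def2-SVP//B3LYP-D3(BJ)/def2-SVP in the gas phase, in electronic energy, above the reactant at its lowest located minimum. After that stands a barrier of 60.7 kcal/mol at M06-2X/6-31G(d)//B3LYP-D3(BJ)/def2-SVP in the gas phase, in electronic energy, above the reactant at its lowest located minimum. The series closes with a barrier of 59.3 kcal/mol at ωB97M-V/def2-TZVP//B3LYP-D3(BJ)/def2-SVP in the gas phase, in electronic energy, above the reactant at its lowest located minimum.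

B: And the reaction energies, level by level in the same order?

A: The calculation starts from a reaction energy of 19.8 kcal/mol at B3LYP-D3(BJ)/def2-SVP in the gas phase, in electronic energy, between the separate, relaxed molecules of the two sides. Then comes a reaction energy of 13.7 kcal/mol at B3LYP/def2-SVP//B3LYP-D3(BJ)/def2-SVP in the gas phase, in electronic energy, between the separate, relaxed molecules of the two sides. The next entry is a reaction energy of 25.9 kcal/mol at ωB97X-D/def2-SVP//B3LYP-D3(BJ)/def2-SVP in the gas phase, in electronic energy, between the separate, relaxed molecules of the two sides. After that stands a reaction energy of 22.2 kcal/mol at M06-2X/6-31G(d)//B3LYP-D3(BJ)/def2-SVP in the gas phase, in electronic energy, between the separate, relaxed molecules of the two sides. The series closes with a reaction energy of 19.4 kcal/mol at ωB97M-V/def2-TZVP//B3LYP-D3(BJ)/def2-SVP in the gas phase, in electronic energy, between the separate, relaxed molecules of the two sides.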